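In `C[CH:4]=[C:9]=O.FC(F)[CH:7]=[O:8]>>C[C@@H:4]1[C:9](=O)[O:8][C@H:7]1C(F)F`, two bonds have to be made, C4-C7 and C9-O8, and nothing has to be broken outright: C4-C9 drops to a single bond and C7-O8 drops to a single bond. One partner, `C[CH:4]=[C:9]=O`, is a ketene: C9 stands between a double bond to C4 and a double bond to its own oxygen, and C4 carries a methyl group and a hydrogen. The other partner, `[O:8]=[CH:7]C(F)F`, is an aldehyde: C7 carries one hydrogen and a difluoromethyl group and is doubly bonded to O8. Each partner therefore gives up one double bond, and each of the four atoms named keeps the neighbour it started with. Now walk around the atoms: C4 is joined to C9 as in the ketene, C9 to O8 by a new bond, O8 to C7 as in the aldehyde, and C7 to C4 by the other new bond. The product `C[C@@H:4]1[C:9](=O)[O:8][C@H:7]1C(F)F` so holds a four-membered ring of three carbons and one oxygen. The oxygen that C9 brought with it stands outside that ring as a carbonyl oxygen, and the ring is a lactone: the ester link runs from C9 through O8. The methyl group stays on C4, next to C9, and the difluoromethyl group stays on C7, next to O8. C4 and C7 each began with a double bond, one hydrogen and one carbon substituent; in the product each bears four different groups, and the drawing fixes the configuration at both. Every change named so far lies within these four atoms, and the methyl and difluoromethyl groups are carried along as they stand. What does it take to reach the saddle point between the two partners and this lactone?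

Energies are electronic, at B3LYP-D3(BJ)/def2-SVP; the barrier is counted from the complex of the two partners; each number in a solvent rests on single points at the gas-phase geometries and is set against the gas phase; 0.5 kcal/mol or less counts as about the same. The calculation finds a barrier of 23.2 kcal/mol in the gas phase. For acetonitrile, the conductor-like model lowers the barrier by 1.1 kcal/mol; SMD lowers it by 1.0 kcal/mol. For toluene, the conductor-like model lowers the barrier by 0.6 kcal/mol; SMD lowers it by 0.3 kcal/mol: the second counts as about the same as in the gas phase. Acetonitrile and toluene leave the barrier about where the other does, 0.5 kcal/mol apart, both in the conductor-like model. Charges are IAO charges. The labelled atoms are C4 and C9 of the ketene and C7 and O8 of the aldehyde, where C4-C7 and C9-O8 form, while C4-C9 and C7-O8 each drop to a single bond. At the transition state the labelled atoms bear about as much charge, signs aside, as at the reactant end of the path. Take 100 steps computed alike whose labelled atoms bear about as much charge, signs aside, at the transition state: acetonitrile in the conductor-like model lowers the barrier in 54 of them, leaves it about the same in 33 and raises it in 13; this step is among the 54 with the lower barrier; in SMD acetonitrile lowers this step's barrier.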